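`CCc1ccccc1-[c:4]1[n:8][n:3][n:9](C)[n:1]1`

The tetrazole is a five-membered ring. C4 carries a benzene ring with an ethyl group on the neighbouring ring carbon, and N9 carries a methyl group. The reaction as drawn is `CCc1ccccc1-[c:4]1[n:8][n:3][n:9](C)[n:1]1>>CCc1ccccc1[C:4]#[N+:1][N-:9]C.[N:8]#[N:3]`. The step drawn here, read from left to right, is a loss of dinitrogen from a 2,5-disubstituted tetrazole to a nitrile imine. Two bonds break, C4-N8 and N9-N3, and N8 and N3 leave as dinitrogen. C4, N1 and N9 remain in the new chain, still holding the aryl and methyl groups.

What would this cost? The forecaster reasoned that opening the ring would give up its delocalised frame. It argued that free dinitrogen would pay back only part of that cost, so the step should end uphill. The forecaster judged that the saddle point would come late, with much of the delocalisation gone before the dinitrogen had formed. The barrier was expected to stand well above the reaction energy.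

Now for real heights. For all that comes next, barriers are counted from the reactant at its lowest located minimum; unless something else is named they are given in electronic energy, in the gas phase, at ωB97M-V/def2-TZVP//B3LYP-D3(BJ)/def2-SVP. Starting from the bare electronic energy, the calculation gives a barrier of 49.6 kcal/mol in electronic energy above the reactant at its lowest located minimum at ωB97M-V/def2-TZVP//B3LYP-D3(BJ)/def2-SVP in the gas phase. As for the climb, the blind forecast of 43.0 kcal/mol for the barrier in electronic energy above the reactant at its lowest located minimum at ωB97M-V/def2-TZVP//B3LYP-D3(BJ)/def2-SVP in the gas phase was 6.6 kcal/mol too low.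

A synthetic chemist will want this figure in other kinds of energy as well. Adding zero-point energy brings us to a barrier of 45.9 kcal/mol in electronic energy with zero-point energy above the reactant at its lowest located minimum at ωB97M-V/def2-TZVP//B3LYP-D3(BJ)/def2-SVP in the gas phase. Enthalpy comes next, with a barrier of 46.5 kcal/mol in enthalpy above the reactant at its lowest located minimum at ωB97M-V/def2-TZVP//B3LYP-D3(BJ)/def2-SVP in the gas phase. The free energy of activation is the free-energy difference between the saddle point and the reactant, the quantity that sets the rate of a step. The harmonic treatment provides a barrier of 45.1 kcal/mol in free energy (harmonic, 1 atm) above the reactant at its lowest located minimum at ωB97M-V/def2-TZVP//B3LYP-D3(BJ)/def2-SVP in the gas phase. Treating the low modes after Grimme provides a barrier of 45.3 kcal/mol in free energy (low modes after Grimme, 1 atm) above the reactant at its lowest located minimum at ωB97M-V/def2-TZVP//B3LYP-D3(BJ)/def2-SVP in the gas phase. A change of standard state brings the harmonic figure to a barrier of 45.1 kcal/mol in free energy (harmonic, 1 M) above the reactant at its lowest located minimum at ωB97M-V/def2-TZVP//B3LYP-D3(BJ)/def2-SVP in the gas phase. The same change applied to the Grimme figure brings a barrier of 45.3 kcal/mol in free energy (low modes after Grimme, 1 M) above the reactant at its lowest located minimum at ωB97M-V/def2-TZVP//B3LYP-D3(BJ)/def2-SVP in the gas phase.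

The count has one more possible starting point. The end of the path itself offers a barrier of 49.6 kcal/mol in electronic energy above the minimum at the reactant end of the path at ωB97M-V/def2-TZVP//B3LYP-D3(BJ)/def2-SVP in the gas phase.

That leaves the far side of the saddle point. The geometry level shows a reaction energy of 22.4 kcal/mol in electronic energy between the minima at the two ends of the path at B3LYP-D3(BJ)/def2-SVP in the gas phase. The path also has a reaction energy of 23.8 kcal/mol in electronic energy between the minima at the two ends of the path at ωB97M-V/def2-TZVP//B3LYP-D3(BJ)/def2-SVP in the gas phase. The separated molecules give a reaction energy of 25.4 kcal/mol in electronic energy between the separate, relaxed molecules of the two sides at ωB97M-V/def2-TZVP//B3LYP-D3(BJ)/def2-SVP in the gas phase. The blind forecast of 17.0 kcal/mol for the reaction energy in electronic energy between the separate, relaxed molecules of the two sides at ωB97M-V/def2-TZVP//B3LYP-D3(BJ)/def2-SVP in the gas phase was 8.4 kcal/mol too low.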